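Two molecules can meet here in two ways. The diene `Cl/[CH:9]=[CH:3]\[CH:5]=[CH2:2]` has a chlorine atom on C9 at one terminus and a methylene end at C2, the other terminus. The alkyne `C[C:4]#[C:8]C#N` has a methyl group on C4 and a cyano group on C8. Each terminus of the diene must bond to one alkyne carbon, and a six-membered ring closes. What differs between the paths is which terminus goes to which alkyne carbon.

The ortho path is drawn as `Cl/[CH:9]=[CH:3]\[CH:5]=[CH2:2].C[C:4]#[C:8]C#N>>C[C:4]1=[C:8](C#N)[C@H:9](Cl)[CH:3]=[CH:5][CH2:2]1`. Its new bonds are C2-C4 and C9-C8. In its product, `CC1=C(C#N)[C@H](Cl)C=CC1`, the carbon with the chlorine atom is bonded to the carbon with the cyano group.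

The meta path is drawn as `Cl/[CH:9]=[CH:3]\[CH:5]=[CH2:2].C[C:4]#[C:8]C#N>>C[C:4]1=[C:8](C#N)[CH2:2][CH:5]=[CH:3][C@@H:9]1Cl`. Its new bonds are C2-C8 and C9-C4. In its product, `CC1=C(C#N)CC=C[C@@H]1Cl`, the carbon with the chlorine atom is bonded to the carbon with the methyl group.

Some changes belong to both paths. C5-C3 rises to a double bond. C2-C5 drops to a single bond, C3-C9 drops to a single bond, and C4-C8 drops from a triple to a double bond. Three questions are open. What does each transition state look like? How high does each barrier stand? Does either path stand clear of the other?

Take the ortho path and its ring of six reacting atoms. How long are the two new bonds at the saddle point? The optimised structure has C2-C4 at 2.15 Å and C9-C8 at 2.45 Å at the ortho transition state. How far have they come? The bond orders are of Wiberg's kind, in the IAO basis, at B3LYP-D3(BJ)/def2-SVP. In these terms, on average the two forming bonds stand at 30% of their change in bond order at the ortho transition state.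

Now the same questions for the meta path, again with a ring of six reacting atoms. Its optimised structure has C2-C8 at 2.39 Å and C9-C4 at 2.22 Å at the meta transition state. As for progress, on average the two forming bonds stand at 29% of their change in bond order.

That settles the shapes, and the heights come next. What follows is electronic energy at ωB97M-V/def2-TZVP on geometries from B3LYP-D3(BJ)/def2-SVP in the gas phase, with each barrier counted from the separated molecules, wherever nothing else is named. In the calculation, the barrier in electronic energy above the separated molecules at ωB97M-V/def2-TZVP//B3LYP-D3(BJ)/def2-SVP in the gas phase on the ortho path, 29.2 kcal/mol, and that on the meta path, 28.9 kcal/mol, are about the same.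

How wide is the gap between the two? Put as a single number, the barrier in electronic energy above the separated molecules at ωB97M-V/def2-TZVP//B3LYP-D3(BJ)/def2-SVP in the gas phase of the meta path and that of the ortho path lie 0.3 kcal/mol apart, which counts as about the same. For the fork as a whole, the meta path and the ortho path lie too close to name a winner.

Where do the two saddle points stand along their paths? The calculation finds that the transition state is early in both paths.

How evenly do the two new bonds form on each path? Here the two transition states can be set side by side: the synchronicity at the ortho transition state, 0.77, is smaller than that at the meta transition state, 0.87.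

What about the two products? For the ring closure as a whole, the reaction energy in electronic energy between the separate, relaxed molecules of the two sides at ωB97M-V/def2-TZVP//B3LYP-D3(BJ)/def2-SVP in the gas phase on the ortho path, -63.0 kcal/mol, and that on the meta path, -63.3 kcal/mol, are about the same.

One last look at the barriers, this time from the method that gave the geometries: the barrier in electronic energy above the separated molecules at B3LYP-D3(BJ)/def2-SVP in the gas phase on the ortho path, 23.1 kcal/mol, and that on the meta path, 23.1 kcal/mol, are about the same.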